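Student: In this reaction as drawn, `C/[CH:4]=[CH:7]/[CH:6]=[CH2:5].C1CC1[CH:3]=[O:9]>>C[C@H:4]1[CH:7]=[CH:6][CH2:5][O:9][C@@H:3]1C1CC1`, is it the carbon of the aldehyde group whose charge becomes more negative by the greatest amount on the way to the transition state?

Tutor: The drawing shows an open-chain diene with a methyl group at one end, `C/[CH:4]=[CH:7]/[CH:6]=[CH2:5]`, and an aldehyde that bears a cyclopropyl ring, `C1CC1[CH:3]=[O:9]`. They join to a ring of six atoms with one oxygen in it, `C[C@H:4]1[CH:7]=[CH:6][CH2:5][O:9][C@@H:3]1C1CC1`. Two bonds form, C4-C3 and C5-O9, and no bond breaks. For the starting point of the diene and the aldehyde, where the path begins, the two partners lie side by side in one complex.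

Reactant end of the path, transition state, product end: in that order, the labelled atoms' IAO charges, at B3LYP-D3(BJ)/def2-SVP, in e: C4 -0.11, -0.14, -0.11; C7 -0.15, -0.10, -0.14; C6 -0.12, -0.18, -0.17; C5 -0.29, -0.12, -0.03; C3 0.27, 0.15, 0.11; O9 -0.41, -0.44, -0.40.

C3 is the carbon of the aldehyde group, bonded to O9 and to the cyclopropyl ring, and on the way to the transition state C3 has become more negative by 0.12 e: the largest such shift among the labelled atoms. C5 is the methylene end of the diene, the carbon that is joined to O9 in the product, and the largest shift toward positive charge among the labelled atoms on the way to the transition state is C5's: 0.17 e.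

Again reactant end, transition state, product end of the path: the Wiberg orders (IAO basis, at B3LYP-D3(BJ)/def2-SVP) of the bonds that change: C4-C3 0.00, 0.44, 0.97; C5-O9 0.00, 0.41, 0.97; C7-C6 1.09, 1.44, 1.92; C4-C7 1.85, 1.40, 1.01; C6-C5 1.91, 1.43, 1.02; C3-O9 1.87, 1.41, 0.95.

The synchronicity at the transition state is 0.96: it is counted only over the bonds that form or break (C4-C3 and C5-O9), not over those that only change their order, and 1 would mean that all of them have gone through the same share of their change in bond order.

The transition state has a single imaginary frequency of 549i cm-1; the stretching of the two forming bonds in that mode is shared about evenly: C4-C3 51%, C5-O9 49%.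

Reactant end of the path, transition state, product end: in that order, the sum of the Wiberg orders of the changing bonds that end at one atom: C3 (C4-C3 and C3-O9): 1.87, 1.85, 1.92, all three within 0.10 of each other; C5 (C5-O9 and C6-C5): 1.91, 1.84, 1.99, the transition state's neither the lowest nor the highest of the three by as much as 0.10.

For the exo approach of the aldehyde to the diene, with the reacting atoms in a ring of six atoms, the calculation gives a barrier of 29.9 kcal/mol in electronic energy above the separated molecules at ωB97M-V/def2-TZVP//B3LYP-D3(BJ)/def2-SVP in the gas phase.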